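How does this sulfine add across this alkene, and how high is the barrier of the step?

Let us begin with the drawing, `C[C:7](C)=[S+:4][O-:9].CO/[CH:2]=[CH:6]/C=O>>CO[C@@H:2]1[C:7](C)(C)[S:4][O:9][C@H:6]1C=O`, and with what sits on the reacting atoms. The step drawn here, read from left to right, is a 1,3-dipolar cycloaddition of a sulfine (a thiocarbonyl oxide) to an alkene.

Take the sulfine. Its carbon, C7, carries two methyl groups besides its double bond to S4, so no hydrogen stands on that carbon. S4 bears a formal positive charge and is joined by a single bond to O9, which bears a formal negative charge and has no further substituent. C7, S4 and O9 form a chain, and its two ends, C7 and O9, are the atoms that take on new partners.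

Now the alkene. Its double bond joins C2 and C6, and each of these carbons carries one hydrogen and one substituent. C2 holds a methoxy group, attached through its oxygen. C6 holds a formyl group, attached through its carbonyl carbon. The methoxy and formyl groups are drawn trans across C2-C6.

Two bonds form in this step: C7-C2 and O9-C6. The methoxy-bearing carbon is joined to the carbon with the two methyl groups, and the formyl-bearing carbon to the oxygen of the sulfine. C7-S4 drops to a single bond, and C2-C6 drops to a single bond. The transition state is exo, with the formyl group s-cis to the C2-C6 double bond and the reacting atoms in a ring of five atoms. What is new in the product, `CO[C@H:2]1[C@H:6](C=O)[O:9][S:4][C:7]1(C)C`, is a five-membered ring running through C2, C7, S4, O9 and C6, in which sulfur and oxygen are neighbours and neither carries a formal charge; C2 and C6 are now stereocentres, C2 bearing the methoxy group and C6 the formyl group.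

The geometries come from B3LYP-D3(BJ)/def2-SVP; the barriers, electronic energies in the gas phase, count from the separated molecules. This step's barrier reads 16.9 kcal/mol at B3LYP-D3(BJ)/def2-SVP and 29.8 kcal/mol at ωB97M-V/def2-TZVP, a move by +12.9 kcal/mol. That move has a median of +11.7 kcal/mol in its class (423 steps computed alike) and runs from +10.7 kcal/mol to +12.6 kcal/mol in eight of ten: this step lies over the upper end of that span. The barrier at B3LYP-D3(BJ)/def2-SVP with the class's median added came within 1.0 kcal/mol of the barrier at ωB97M-V/def2-TZVP in eight of ten or more of these steps: allow for as much on a next step of the class. On this step itself 16.9 kcal/mol with the median added gives 28.6 kcal/mol, 1.2 kcal/mol from the 29.8 kcal/mol at ωB97M-V/def2-TZVP: outside that allowance.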